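`CC(=O)[C:1](C)=[N+:5]=[N-:2].C[C:6]#[C:4]c1cccnc1`

How high is the barrier of this step, and how much does the number differ from one level of theory to another?

Let us start with the structures, ahead of any number. The diazo carbon C1 carries a methyl group and an acetyl group, and it is joined to N5, which in turn is joined to the terminal nitrogen N2. N5 bears the formal positive charge and N2 the formal negative one. In the other molecule, the triple bond C4-C6 has a methyl group on C6 and a pyridine ring on C4, with one ring carbon between the point of attachment and the ring nitrogen. The step as drawn runs `CC(=O)[C:1](C)=[N+:5]=[N-:2].C[C:6]#[C:4]c1cccnc1>>CC(=O)[C@@:1]1(C)[N:5]=[N:2][C:6](C)=[C:4]1c1cccnc1`.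

As drawn, from left to right, this step is a 1,3-dipolar cycloaddition of a diazo compound to an alkyne.

Now read the two sides against each other. Two bonds form, C1-C4 and N2-C6. C1-N5 drops to a single bond, and C4-C6 is drawn triple on the left and double on the right. On the right, C1 has four single bonds: to the methyl group, the acetyl group, N5 and C4.

The saddle point and the minima on both sides were optimised at B3LYP-D3(BJ)/def2-SVP, and every other level here is a single point on those geometries. At the saddle point the reacting atoms form a ring of five atoms, and the arrangement of the carbonyl group on C1 is s-trans. How high does that saddle point lie? And what number does each of the other levels give for it?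

Energies are given in electronic energy at B3LYP-D3(BJ)/def2-SVP in the gas phase and a barrier is counted from the separated molecules, unless something else is named. The calculation gives a barrier of 13.6 kcal/mol at B3LYP-D3(BJ)/def2-SVP in the gas phase, in electronic energy, above the separated molecules.

The first single point yields a barrier of 16.3 kcal/mol at PBE0-D3(BJ)/def2-TZVP//B3LYP-D3(BJ)/def2-SVP in the gas phase, in electronic energy, above the separated molecules. The second, with a different functional and basis set, comes to a barrier of 17.2 kcal/mol at ωB97X-D/def2-SVP//B3LYP-D3(BJ)/def2-SVP in the gas phase, in electronic energy, above the separated molecules. The third keeps that functional, changes the basis set and yields a barrier of 18.2 kcal/mol at ωB97X-D/6-311+G(d,p)//B3LYP-D3(BJ)/def2-SVP in the gas phase, in electronic energy, above the separated molecules.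

Now the reaction energies, taken in the same order. The geometry's own level has a -45.4 kcal/mol reaction energy at B3LYP-D3(BJ)/def2-SVP in the gas phase, in electronic energy, between the separate, relaxed molecules of the two sides.

The first single point yields a -48.7 kcal/mol reaction energy at PBE0-D3(BJ)/def2-TZVP//B3LYP-D3(BJ)/def2-SVP in the gas phase, in electronic energy, between the separate, relaxed molecules of the two sides. The second comes to a -51.9 kcal/mol reaction energy at ωB97X-D/def2-SVP//B3LYP-D3(BJ)/def2-SVP in the gas phase, in electronic energy, between the separate, relaxed molecules of the two sides. The third yields a -49.2 kcal/mol reaction energy at ωB97X-D/6-311+G(d,p)//B3LYP-D3(BJ)/def2-SVP in the gas phase, in electronic energy, between the separate, relaxed molecules of the two sides.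

What remains is the size of each shift in the barrier, once more in the same order. For the first single point, with B3LYP-D3(BJ)/def2-SVP as the reference, PBE0-D3(BJ)/def2-TZVP//B3LYP-D3(BJ)/def2-SVP gives a barrier, counted from the separated molecules, that is 2.7 kcal/mol higher, in electronic energy in the gas phase. For the second, with B3LYP-D3(BJ)/def2-SVP as the reference, ωB97X-D/def2-SVP//B3LYP-D3(BJ)/def2-SVP gives a barrier, counted from the separated molecules, that is 3.6 kcal/mol higher, in electronic energy in the gas phase. For the third, with B3LYP-D3(BJ)/def2-SVP as the reference, ωB97X-D/6-311+G(d,p)//B3LYP-D3(BJ)/def2-SVP gives a barrier, counted from the separated molecules, that is 4.6 kcal/mol higher, in electronic energy in the gas phase.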